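I start with what the forecaster could see. It had the two structures, the list of bonds that change, the level and the medium. It had no energy, no length and no bond order from any calculation.

The starting molecule is `CN1C[NH:3][C:8]1(C)[N:7]=[C:4]=O`. I read it slowly. C8 sits in a ring of four atoms. It carries a methyl group, the ring nitrogen N3, a second ring nitrogen with its own methyl group, and N7. N7 opens the isocyanate group, whose middle carbon is C4. The product is `CN1C[NH:3][C:4](=O)[N:7]=[C:8]1C`, a ring of six atoms. I compare the two drawings. N3-C4 forms. N3-C8 breaks. C8-N7 rises to a double bond. C4-N7 drops to a single bond. So N3 moves from C8 to C4, and the reacting atoms N3, C8, N7 and C4 form a ring of four atoms at the transition state.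

Now the forecast, before any number. The forecaster reasoned that N3 is held close to C4 by the short tether over C8 and N7. It expected the attack on the isocyanate carbon to be geometrically easy. The forecaster thought that the methylated ring nitrogen could push its lone pair toward C8 while N3 leaves. It expected the opening of the small ring and the conjugation of the product to make the step strongly downhill. That should pull the transition state toward the reactant side, the forecaster argued. Against this, the forecaster held that the bond from N3 to C8 would need much stretching before the new bond is well formed. It concluded that the transition state should be balanced, with the new bond still long and the old one clearly stretched. On the barrier, the forecaster judged that the tight cyclic array and the separation of charge would cost energy in the gas phase. It expected the proximity and the ring opening to keep that cost within bounds.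

I turn to the calculation, geometry first. At the start it gives N3-C8 at 1.48 Å at the reactant end of the path. At the saddle point it gives lengths of 1.63 Å for N3-C4 and 1.77 Å for N3-C8 at the transition state. At the far end it gives N3-C4 at 1.39 Å at the product end of the path.

How far has each bond gone? A convention is needed: by bond order is meant the Wiberg bond order in the IAO basis, by charge the IAO charge, at B3LYP-D3(BJ)/def2-SVP. The calculation finds N3-C4 with a bond order of 0.69 at the transition state and N3-C8 with a bond order of 0.60. On progress, N3-C4 stands at 62% of its change in bond order, and N3-C8 stands at 38% of its change in bond order. On their average, the two forming and breaking bonds have made 50% of their change in bond order on average. The two bonds of N7 come next: the calculation gives C4-N7 with a bond order of 1.43 and C8-N7 with a bond order of 1.14. It also gives a synchronicity of 0.76 at the transition state. As for the shape of the path, along the path the bonds change in one stage.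

What about charge? For the migrating nitrogen the calculation gives N3 with a charge of -0.43 e at the reactant end of the path and N3 with a charge of -0.34 e at the transition state.

Now the energies. The convention comes once: unless something else is named, an energy here is an electronic energy at ωB97M-V/def2-TZVP on geometries from B3LYP-D3(BJ)/def2-SVP in the gas phase, and a barrier is counted from the minimum at the reactant end of the path. The calculation gives a reaction energy of -28.8 kcal/mol in electronic energy between the minima at the two ends of the path at ωB97M-V/def2-TZVP//B3LYP-D3(BJ)/def2-SVP in the gas phase. For the climb across the functionals, the same saddle point gives a barrier in electronic energy above the minimum at the reactant end of the path in the gas phase of 35.2 kcal/mol at B3LYP-D3(BJ)/def2-SVP, 36.0 kcal/mol at M06-2X/def2-TZVP and 34.1 kcal/mol at ωB97M-V/def2-TZVP.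

I go through the guesses one by one. On the new bond: the blind forecast of 1.65 Å for N3-C4 at the transition state came out 0.02 Å too long, which counts as a hit. On the old bond: the forecast of 1.95 Å for N3-C8 came out 0.18 Å too long. On the place of the saddle point: the blind forecast that the transition state would be central holds: the saddle point is central. On the height: the blind forecast of 24.0 kcal/mol for the barrier in electronic energy above the minimum at the reactant end of the path at ωB97M-V/def2-TZVP//B3LYP-D3(BJ)/def2-SVP in the gas phase came out 10.1 kcal/mol too low.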